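`C1(SC2(N(C(C)=O)N=1)[CH2:5][C@@H:11]([N:10]([C@H:3](C2)[c:4]1cccc[cH:6]1)[C:7]([CH3:9])=[O:1])[c:2]1[cH:8]cccc1)NC(=O)C`

The part that moves is C7-N10, the bond joining an acetyl carbon to the nitrogen of a six-membered ring.

`C1(SC2(N(C(C)=O)N=1)[CH2:5][C@@H:11]([N:10]([C@H:3](C2)[c:4]1cccc[cH:6]1)[C:7]([CH3:9])=[O:1])[c:2]1[cH:8]cccc1)NC(=O)C`

C7 also carries the carbonyl oxygen O1 and the methyl carbon C9, while N10 is bonded to the ring carbons C3 and C11, each of which bears a phenyl group. The ring is completed by a pair of methylene carbons, C5 among them, and a spiro carbon shared with a five-membered ring of sulfur, carbon and nitrogen atoms, which carries an acetyl group on nitrogen and an acetylamino group on carbon. What happens here is a turn about the carbon-nitrogen bond in a tertiary amide. All bonds stay in place, and start and end are drawn alike; they differ in how the acetyl group faces the ring. The origin of the coordinates and energies is OrbMol v2, a neural network potential.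

A forecaster was given the drawing, the type of step and a note on the start, and no number. It began from an ordinary acetyl piperidine in the gas phase, where nothing around the molecule favoured the polar planar form and the barrier stood fairly high. It then reasoned that both neighbours of N10 were branched, that C9 and O1 pressed against them in the planar amide, and that the phenyl groups would lean axial or the ring would distort, leaving the amide somewhat twisted and its nitrogen mildly pyramidal from the outset. This strain, it judged, lifted the starting minimum more than the saddle point, because at the perpendicular geometry the acetyl plane slipped between the substituents and the methyl clash eased, so part of the lost resonance was repaid and the barrier came down somewhat. The spiro thiadiazoline it took to be remote from the axis, biasing the ring conformation, leaving the end states slightly unequal and the barrier little touched. At the transition state it pictured the nitrogen no longer donating into the carbonyl, with the carbon-nitrogen bond stretched, the nitrogen pyramidal and the carbonyl shortened.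

Counting starts at the first minimum, in gas-phase electronic energy. The computation gives a barrier of 9.7 kcal/mol. The barrier belongs to a single starting conformer. On the barrier the forecaster gave 14.0 kcal/mol, which is 4.3 kcal/mol too high. End minus start comes to 0.1 kcal/mol, and the two count as level.

The side of O1 is held by C3 in the form it leaves and by C11 in the form it reaches. The dihedral angles follow O1 against each ring neighbour of N10 in turn. The dihedral angle O1-C7-N10-C11 reads 69° at the transition state, against about 150° in the form it leaves and about 15° in the form it reaches, and in the form it leaves the dihedral angle O1-C7-N10-C3 is about 5°, at the transition state -55°, in the form it reaches about -145°. At the saddle point C3 and C11 straddle the carbonyl plane and lean toward O1. In the form it leaves C7-N10 is 1.38 Å, at the transition state 1.45 Å, in the form it reaches 1.38 Å. The forecast of 1.45 Å for the axis at the transition state met the computed value. The total of the bond angles around N10 goes from 353° in the form it leaves to about 330° in the transition structure and to 357° in the form it reaches. Within the acetyl group, the methyl bond offers a second reading. At the saddle point C7-C9 reads 1.50 Å; it is 1.51 Å in the form it leaves and 1.51 Å in the form it reaches.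

Each phenyl group on the ring has its own torsion to report, beginning with the one on C11. C11-C2 turns as well on the way: the torsion C5-C11-C2-C8 runs from about -135° in the form it leaves to -79° in the transition state and to about -70° in the form it reaches. A turn about C3-C4 comes with the motion: the torsion N10-C3-C4-C6 is about -75° in the form it leaves, -76° at the saddle point and about -140° in the form it reaches.

All these figures carry the accuracy of their source. OrbMol v2 imitates ωB97M-V/def2-TZVPD. The search covered one path, the turn of the acetyl group about C7-N10. Only one of the two ways over the top was computed.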